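`COC(=O)c1ccc([C:2]#[N+:8][CH-:6][C:5](C)=[CH2:9])cc1>>COC(=O)c1ccc([C:2]2=[N:8][CH:6]=[C:5](C)[CH2:9]2)cc1`

`C[C:5](=[CH2:9])[CH-:6][N+:8]#[C:2]C(F)F>>C[C:5]1=[CH:6][N:8]=[C:2](C(F)F)[CH2:9]1`

Read from left to right, both reactions drawn here are of one class: each is a 1,5-electrocyclisation of a C-vinyl nitrile ylide.

A single group separates the two reactions, and it stands on C2: the 4-(methoxycarbonyl)phenyl member carries there a benzene ring with a methyl ester in the para position, and the difluoromethyl member carries a carbon with two fluorines and one hydrogen. The rest of the drawing is common to both. In each reactant a chain of five atoms runs C2, N8, C6, C5, C9. A triple bond joins C2 to N8, N8 carries the positive formal charge, and C6, which holds one hydrogen, carries the negative one. C6 is bonded to C5, which bears a methyl group and is joined by a double bond to the methylene end, C9.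

In both reactions the two ends of this chain meet: C2-C9 forms. C6-C5 rises to a double bond, and C5-C9 drops to a single bond. No bond is drawn as breaking. The changed group therefore sits on an atom that gains a bond.

Each product holds a five-membered ring. Its members are C2, N8, C6, C5 and C9, with double bonds drawn between C2 and N8 and between C6 and C5, and no formal charges. C9 is a ring methylene between C2 and C5, and the changed group stands outside the ring.

The two barriers have one kind of zero: the reactant at its lowest located minimum; no structure is optimised anew for the other kind of energy: geometries and harmonic frequencies are those of B3LYP-D3(BJ)/def2-SVP; every barrier below is computed at B3LYP-D3(BJ)/def2-SVP in the gas phase; two barriers that lie 1.0 kcal/mol or less apart count as too close to call; for the free energies every molecule counts as an ideal gas at 1 atm and 298.15 K. For the 4-(methoxycarbonyl)phenyl member the barrier in electronic energy is 12.6 kcal/mol, for the difluoromethyl member it is 13.8 kcal/mol: the two lie 1.2 kcal/mol apart, and the 4-(methoxycarbonyl)phenyl member has the lower barrier. In free energy the barrier is 13.4 kcal/mol for the 4-(methoxycarbonyl)phenyl member and 13.7 kcal/mol for the difluoromethyl member; at 0.3 kcal/mol apart the two are too close to call. Going from electronic energy to free energy, the barrier of the 4-(methoxycarbonyl)phenyl member moves by +0.8 kcal/mol, that of the difluoromethyl member by -0.1 kcal/mol: the gap (the difluoromethyl member's barrier less the 4-(methoxycarbonyl)phenyl member's) goes from +1.2 kcal/mol to +0.3 kcal/mol and so moves by 0.9 kcal/mol. Over 112 counted pairs, made of 98 reactions of this class, a barrier's move has a median size of 0.8 kcal/mol, a gap's move one of 0.4 kcal/mol, and eight of ten gaps move by no more than 1.1 kcal/mol; of the 57 pairs whose gap is called in electronic energy, the order is kept in free energy by 43, turned round by 1 and too close to call for 13; this pair is one of those counted. For a further pair of this class, take the gap in electronic energy as the estimate of the gap in free energy, usually to within 1.1 kcal/mol; the barriers themselves move at least twice as far: 0.8 kcal/mol in the median against 0.4 kcal/mol; these numbers leave aside how near the harmonic treatment comes to the truth. The gap of this pair moves by 0.9 kcal/mol, which lies within the 1.1 kcal/mol of eight in ten; the order of the two is called in electronic energy and too close to call in free energy.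

How often such an estimate holds was counted on some computed cases of the class; for further cases it may hold less often.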